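Look at what sits on the reacting atoms in `[CH:5]#[N+:6][CH2-:3].C1COC([C:7]#[CH:2])O1>>C1COC([C:7]2=[CH:2][CH2:3][N:6]=[CH:5]2)O1`. On the left you have two molecules. In the alkyne, C2 is the end carbon and carries one hydrogen, and C7 is the inner carbon. The alkyne bears a five-membered ring with two oxygens. That ring is bonded to C7 through the carbon between those oxygens. What about the other molecule? C5, a carbon with one hydrogen, is triply bonded to N6, which bears a formal positive charge. N6 is bonded in turn to C3, a methylene carbon with a formal negative charge. Which bonds must form? C5-C7 and C3-C2 are the new bonds, so C5 joins the substituted alkyne carbon and C3 joins the end carbon. The product on the right is a five-membered ring holding one nitrogen, and it still carries the ring with two oxygens.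

As drawn, from left to right, this step is a 1,3-dipolar cycloaddition of a nitrile ylide to an alkyne.

What would you expect from these structures? The forecaster reasoned that this ylide should be very reactive. The forecaster thought that a high-lying occupied orbital at C3 would let it attack even an unactivated alkyne. The forecaster judged that the ring on C7 would do little to activate the alkyne. Bending the linear dipole should still cost some energy. The forecaster concluded that the barrier above the complex should be low. For the overall energy, the forecaster reasoned that two pi bonds would become two new sigma bonds. It expected the charge-separated ylide to give up its energy as well.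

Now for the numbers. What follows is electronic energy at ωB97M-V/def2-TZVP on geometries from B3LYP-D3(BJ)/def2-SVP in the gas phase wherever nothing else is named, with each barrier counted from the complex of the two partners. How high is the saddle point, then? The calculation gives a barrier of 9.5 kcal/mol in electronic energy above the complex of the two partners at ωB97M-V/def2-TZVP//B3LYP-D3(BJ)/def2-SVP in the gas phase. The blind forecast of 6.0 kcal/mol for the barrier in electronic energy above the complex of the two partners at ωB97M-V/def2-TZVP//B3LYP-D3(BJ)/def2-SVP in the gas phase came out 3.5 kcal/mol too low.

What about zero-point energy? Here you get a barrier of 9.8 kcal/mol in electronic energy with zero-point energy above the complex of the two partners at ωB97M-V/def2-TZVP//B3LYP-D3(BJ)/def2-SVP in the gas phase. Enthalpy is next, with a barrier of 8.8 kcal/mol in enthalpy above the complex of the two partners at ωB97M-V/def2-TZVP//B3LYP-D3(BJ)/def2-SVP in the gas phase. Free energy comes after that, and the harmonic treatment yields a barrier of 12.8 kcal/mol in free energy (harmonic, 1 atm) above the complex of the two partners at ωB97M-V/def2-TZVP//B3LYP-D3(BJ)/def2-SVP in the gas phase. Change the standard state and you find a barrier of 12.8 kcal/mol in free energy (harmonic, 1 M) above the complex of the two partners at ωB97M-V/def2-TZVP//B3LYP-D3(BJ)/def2-SVP in the gas phase.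

The treatment of low modes after Grimme places each vibration's entropy between that of a harmonic oscillator and that of a free rotor, closer to the rotor the softer the vibration, while zero-point energy and enthalpy stay harmonic. With that treatment you get a barrier of 11.6 kcal/mol in free energy (low modes after Grimme, 1 atm) above the complex of the two partners at ωB97M-V/def2-TZVP//B3LYP-D3(BJ)/def2-SVP in the gas phase. The other standard state gives a barrier of 11.6 kcal/mol in free energy (low modes after Grimme, 1 M) above the complex of the two partners at ωB97M-V/def2-TZVP//B3LYP-D3(BJ)/def2-SVP in the gas phase.

Where does the step lead? The path closes with a reaction energy of -95.1 kcal/mol in electronic energy between the minima at the two ends of the path at ωB97M-V/def2-TZVP//B3LYP-D3(BJ)/def2-SVP in the gas phase. The same path also shows a reaction energy of -91.1 kcal/mol in electronic energy between the minima at the two ends of the path at B3LYP-D3(BJ)/def2-SVP in the gas phase. The blind forecast of -68.0 kcal/mol for the reaction energy in electronic energy between the minima at the two ends of the path at ωB97M-V/def2-TZVP//B3LYP-D3(BJ)/def2-SVP in the gas phase came out 27.1 kcal/mol too high.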